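`COC(=O)C[C:8]#[N+:6][S-:5].C[CH:1]=[CH2:2]>>COC(=O)C[C:8]1=[N:6][S:5][C@H:1](C)[CH2:2]1`

`COC(=O)C[C:8]#[N+:6][S-:5].CO[CH:1]=[CH2:2]>>COC(=O)C[C:8]1=[N:6][S:5][C@@H:1](OC)[CH2:2]1`

Read from left to right, both reactions drawn here are of one class: each is a 1,3-dipolar cycloaddition of a nitrile sulfide to an alkene.

Both reactions start from the same nitrile sulfide, a chain of three atoms, C8, N6 and S5, drawn with a triple bond from C8 to N6, a plus charge on N6 and a minus charge on S5. A methylene links C8 to a methyl ester group, which is drawn unchanged on both sides of the arrow. The partner in both is an alkene with a bare methylene end, C2, and a substituted end, C1. The bond changes are shared as well: C8-C2 forms and S5-C1 forms, while C8-N6 drops to a double bond and C2-C1 drops to a single bond. No bond breaks outright. The one thing that changes is the group on C1. In the methyl member that group is a methyl; in the methoxy member it is a methoxy group, joined through its oxygen. In both it sits directly on an atom that takes a new bond. Each product is a neutral five-membered ring with sulfur and nitrogen side by side. Its atoms run S5, N6, C8, C2, C1, with the ester side chain on C8 and the varied group on C1, next to S5.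

Every barrier below is computed at B3LYP-D3(BJ)/def2-SVP in the gas phase; two barriers that lie 1.0 kcal/mol or less apart count as too close to call; both kinds of energy rest on the geometries computed at B3LYP-D3(BJ)/def2-SVP, and the harmonic frequencies are computed there too; a barrier means, for both members, the height above the separated molecules; the zero-point-corrected energy is the electronic energy plus the zero-point energy of the harmonic vibrations.

In electronic energy one finds a barrier of 4.7 kcal/mol for the methyl member and of 2.1 kcal/mol for the methoxy member, a gap of 2.6 kcal/mol with the methoxy member as the lower.

The barriers in the zero-point-corrected energy are 5.8 kcal/mol for the methyl member and 2.8 kcal/mol for the methoxy member: the methoxy member has the lower one, by 3.0 kcal/mol.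

Between electronic energy and the zero-point-corrected energy the two barriers move by +1.1 kcal/mol (the methyl member) and +0.7 kcal/mol (the methoxy member); taken as the methoxy member's barrier less the methyl member's, the gap is -2.6 kcal/mol in electronic energy and -3.0 kcal/mol in the zero-point-corrected energy, a move of 0.4 kcal/mol.

With 522 pairs of 364 reactions of this class counted, a barrier's move has a median size of 1.1 kcal/mol, a gap's move one of 0.1 kcal/mol, and eight of ten gaps move by no more than 0.3 kcal/mol; where the gap is called in electronic energy, in 284 pairs, the order holds in the zero-point-corrected energy in 270, turns in none and is too close to call in 14; this pair is one of those counted.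

As for a further pair of this class, take the gap in electronic energy as the estimate of the gap in the zero-point-corrected energy, usually to within 0.3 kcal/mol; a barrier by itself moves by 1.1 kcal/mol in the median, at least twice as far as a gap (0.1 kcal/mol); these numbers leave aside how near the harmonic treatment comes to the truth.

The gap of this pair moves by 0.4 kcal/mol, which lies beyond the 0.3 kcal/mol of eight in ten; the order of the two holds, with the methoxy member the lower in electronic energy as in the zero-point-corrected energy.

How often such an estimate holds was counted on some computed cases of the class; for further cases it may hold less often.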